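`CC(=O)c1ccc(-c2cn[c:5]([N:2]=[N+:8]=[N-:7])[n:9]c2)cc1`

Notes to self, starting from the drawing. C5 sits in a six-membered ring with two ring nitrogens, and one of them, N9, is bonded directly to C5. C5 also carries the azide chain: N2 on the carbon, N8 in the middle, N7 at the end. On the ring carbon across from C5 stands a phenyl group with an acetyl group at its para position.

The step as drawn: `CC(=O)c1ccc(-c2cn[c:5]([N:2]=[N+:8]=[N-:7])[n:9]c2)cc1>>CC(=O)c1ccc(-c2cn[c:5]3[n:2][n:8][n:7][n:9]3c2)cc1`

The step drawn here, read from left to right, is an azide-tetrazole ring closure.

Reading the two sides, N9-N7 forms. The product has a five-membered ring of four nitrogens and one carbon, fused to the six-membered ring.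

The forecaster reasoned that the chain would need only to rotate and bend toward N9. It thought the cost would lie in bending the azide and in pushing the N9 lone pair onto N7. The forecaster judged the ring nitrogens to be poor nucleophiles, and it reasoned that the acetylphenyl group should draw further electron density away. For the end of the step, the forecaster argued that the tetrazole should profit from its extra sigma bond. It expected a price for losing the stable azide and for taking the N9 lone pair from an electron-poor ring. It also reasoned that withdrawing groups would tip the balance toward the open azide, and that the more polar tetrazole would suffer without a polar medium.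

Time to pin the climb down: the level is ωB97M-V/def2-TZVP//B3LYP-D3(BJ)/def2-SVP in the gas phase and the energies are given in electronic energy, unless something else is named; a barrier is counted from the reactant at its lowest located minimum. The climb to the saddle point comes out as a barrier in electronic energy above the reactant at its lowest located minimum at ωB97M-V/def2-TZVP//B3LYP-D3(BJ)/def2-SVP in the gas phase that comes to 24.1 kcal/mol. The blind forecast of 21.0 kcal/mol for the barrier in electronic energy above the reactant at its lowest located minimum at ωB97M-V/def2-TZVP//B3LYP-D3(BJ)/def2-SVP in the gas phase was 3.1 kcal/mol too low.

Now up the ladder of energies. Zero-point energy comes in next, with a barrier in electronic energy with zero-point energy above the reactant at its lowest located minimum at ωB97M-V/def2-TZVP//B3LYP-D3(BJ)/def2-SVP in the gas phase that comes to 23.5 kcal/mol. Going from electronic energy to electronic energy with zero-point energy at B3LYP-D3(BJ)/def2-SVP in the gas phase moves the barrier, counted from the reactant at its lowest located minimum, by 0.6 kcal/mol, which counts as about the same.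

The enthalpy of activation is the heat content of the saddle point minus that of the reactant: electronic energy, zero-point energy and thermal motion taken at once. For this step the calculation has a barrier in enthalpy above the reactant at its lowest located minimum at ωB97M-V/def2-TZVP//B3LYP-D3(BJ)/def2-SVP in the gas phase that comes to 22.9 kcal/mol. Going from electronic energy to enthalpy at B3LYP-D3(BJ)/def2-SVP in the gas phase lowers the barrier, counted from the reactant at its lowest located minimum, by 1.2 kcal/mol.

The harmonic treatment brings a barrier in free energy (harmonic, 1 atm) above the reactant at its lowest located minimum at ωB97M-V/def2-TZVP//B3LYP-D3(BJ)/def2-SVP in the gas phase that comes to 24.4 kcal/mol. Going from electronic energy to free energy (harmonic, 1 atm) at B3LYP-D3(BJ)/def2-SVP in the gas phase moves the barrier, counted from the reactant at its lowest located minimum, by 0.2 kcal/mol, which counts as about the same. With the low modes after Grimme, the saddle point stands at a barrier in free energy (low modes after Grimme, 1 atm) above the reactant at its lowest located minimum at ωB97M-V/def2-TZVP//B3LYP-D3(BJ)/def2-SVP in the gas phase that comes to 24.2 kcal/mol. Switching the standard state, the harmonic treatment brings a barrier in free energy (harmonic, 1 M) above the reactant at its lowest located minimum at ωB97M-V/def2-TZVP//B3LYP-D3(BJ)/def2-SVP in the gas phase that comes to 24.4 kcal/mol. The Grimme treatment there brings a barrier in free energy (low modes after Grimme, 1 M) above the reactant at its lowest located minimum at ωB97M-V/def2-TZVP//B3LYP-D3(BJ)/def2-SVP in the gas phase that comes to 24.2 kcal/mol.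

Now where the step leads. The path ends on a reaction energy in electronic energy between the minima at the two ends of the path at ωB97M-V/def2-TZVP//B3LYP-D3(BJ)/def2-SVP in the gas phase that comes to 1.2 kcal/mol. The geometry method has a reaction energy in electronic energy between the minima at the two ends of the path at B3LYP-D3(BJ)/def2-SVP in the gas phase that comes to 6.6 kcal/mol. The two sides show a reaction energy in electronic energy between the separate, relaxed molecules of the two sides at ωB97M-V/def2-TZVP//B3LYP-D3(BJ)/def2-SVP in the gas phase that comes to 1.2 kcal/mol. On the energy of the whole step, the blind forecast of -3.0 kcal/mol for the reaction energy in electronic energy between the separate, relaxed molecules of the two sides at ωB97M-V/def2-TZVP//B3LYP-D3(BJ)/def2-SVP in the gas phase was 4.2 kcal/mol too low.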